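Which bonds does `C[N+:8](C)([C@@H:4](C1CCC1)[CH:7]=[CH2:5])[O-:9]>>C[N:8](C)[O:9][CH2:5]/[CH:7]=[CH:4]/C1CCC1` make and break, and what barrier does the step have?

The bond C5-O9 has to be made and the bond C4-N8 has to be broken.

As drawn, from left to right, this step is a [2,3]-Meisenheimer rearrangement of an allylic amine oxide.

The reactant is a neutral molecule with two formal charges: N8 carries the positive one, and O9, bonded to N8 alone, carries the negative one. Besides O9, N8 bears two methyl groups and C4. C4 is a stereocentre and bears one hydrogen, a cyclobutyl ring and C7. C7 bears one hydrogen and is joined by a double bond to C5, a terminal methylene carbon. In the drawing, O9 and C5 are linked through N8, C4 and C7.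

In the product, C5-O9 is the new bond, C5-C7 drops to a single bond and C7-C4 rises to a double bond, drawn trans. N8 is now a neutral nitrogen bearing the two methyl groups and O9, and O9 links N8 to the methylene carbon C5. C4 is no longer a stereocentre and bears one hydrogen and the cyclobutyl ring.

The two barriers are taken from the reactant at its lowest located minimum; one level serves throughout, B3LYP-D3(BJ)/def2-SVP in the gas phase, for geometries and harmonic frequencies too; in this class one molecule passes through the saddle point. The zero-point energy is the vibrational energy left at absolute zero; the saddle point's share less the starting point's is added to the electronic barrier. With zero-point energy the barrier of this step reads 9.4 kcal/mol, in electronic energy 10.6 kcal/mol: they differ by the correction, -1.2 kcal/mol. Four in five corrections among 91 counted steps of this class fall between -1.9 kcal/mol and -0.9 kcal/mol; the median is -1.5 kcal/mol; the step told here lies inside that range. With 1.5 kcal/mol taken off, the electronic barrier met the barrier with zero-point energy within 0.6 kcal/mol in at least four of five counted steps; the same serves for a further step of the class. Here: 10.6 kcal/mol less 1.5 kcal/mol leaves 9.1 kcal/mol, against 9.4 kcal/mol computed: 0.3 kcal/mol apart, inside the margin.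

How often such an estimate holds was counted on some computed cases of the class; for further cases it may hold less often.

B3LYP-D3(BJ)/def2-SVP puts this step's electronic barrier too low: on the same geometries ωB97M-V/def2-TZVP gives 21.3 kcal/mol.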